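The forecaster could see the structures, the bonds that change, the level and the medium, and it could see no number of the calculation. The drawn reaction is `[CH2:3]=[O+:5][O-:1].[OH2:2]>>[CH2:3]([O:5][OH:1])[OH:2]`. As drawn, from left to right, this step is a gas-phase addition of the O-H bond of a single water or alcohol molecule across a carbonyl oxide. Partner A is `[CH2:3]=[O+:5][O-:1]`, which bears O1, C3 and O5, and partner B is `[OH2:2]`, which bears O2 and H2.

What does the drawing itself settle? C3 carries a double bond to O5, O5 bears a formal positive charge and O1 a formal negative one. O2 carries H2. Two bonds form, C3-O2 and O1-H2, and O2-H2 breaks, while C3-O5 drops to a single bond. The drawing stops there. It says nothing on how high the barrier stands, how long the changing bonds are at the transition state, or how far the path has come at that point. Each of these needs a number, and each invites a guess before the number arrives.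

The forecaster reasoned that partner A would be strongly polarised, with a positive carbon and a negative terminal oxygen. It reasoned that both ends of partner B would be pulled in at once. O2 should approach C3, and O1 should accept H2 as a base. The forecaster argued that charges separated beforehand would make the cyclic arrangement cheap to organise. It concluded that this alignment should hold the climb down and leave the saddle point above the separated molecules. For C3-O2 the forecaster expected a long contact at the saddle point because the carbon should be soft and the interaction should begin at long range. It expected the strong basicity of O1 to draw H2 close at that point. The forecaster judged that the expected barrier and a strongly downhill overall change should place the transition state early.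

Each of those claims can now be put to a test, beginning with the height of the saddle point. What exactly is being counted? What follows is electronic energy at ωB97M-V/def2-TZVP on geometries from B3LYP-D3(BJ)/def2-SVP in the gas phase wherever nothing else is named, with each barrier counted from the separated molecules. A barrier needs a zero, and two offer themselves here. One count gives a barrier of 4.1 kcal/mol in electronic energy above the complex of the two partners at ωB97M-V/def2-TZVP//B3LYP-D3(BJ)/def2-SVP in the gas phase. The other count gives a barrier of -5.6 kcal/mol in electronic energy above the separated molecules at ωB97M-V/def2-TZVP//B3LYP-D3(BJ)/def2-SVP in the gas phase. The blind forecast of 4.0 kcal/mol for the barrier in electronic energy above the separated molecules at ωB97M-V/def2-TZVP//B3LYP-D3(BJ)/def2-SVP in the gas phase lies 9.6 kcal/mol over the calculated value. What does the whole step come to, from one side of the arrow to the other? The calculation arrives at a -53.0 kcal/mol reaction energy in electronic energy between the separate, relaxed molecules of the two sides at ωB97M-V/def2-TZVP//B3LYP-D3(BJ)/def2-SVP in the gas phase.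

Is this one event or several? The path runs in one stage. The saddle point has a single imaginary frequency of 377i cm-1. Which atoms does that mode move? O1-H2 makes up 52% of the stretching of the three forming and breaking bonds in the imaginary mode, and C3-O2 makes up 39% of the stretching of the three forming and breaking bonds in the imaginary mode. O2-H2 makes up 9% of the stretching of the three forming and breaking bonds in the imaginary mode.

Now the geometry, one bond at a time. For the new carbon-oxygen bond, the optimised structure has C3-O2 at 2.03 Å at the transition state, set against C3-O2 at 1.40 Å at the product end of the path. The blind forecast of 1.95 Å for C3-O2 at the transition state is 0.08 Å shorter than the calculated value and counts as a hit. On the receiving side of the hydrogen, the same structure has O1-H2 at 1.53 Å, set against O1-H2 at 0.97 Å at the product end of the path. The blind forecast of 1.35 Å for O1-H2 at the transition state is 0.18 Å shorter than the calculated value. What of the bond that breaks? Its two values are O2-H2 at 0.98 Å at the reactant end of the path and O2-H2 at 1.05 Å at the transition state.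

Lengths alone leave a question open: how much has actually been exchanged between the partners? Two further quantities are needed for that, and their definitions come first. Charges are IAO charges and bond orders are Wiberg bond orders in the IAO basis, at B3LYP-D3(BJ)/def2-SVP. Which pair of frontier orbitals lies closer? The gap from the HOMO of partner B to the LUMO of partner A at B3LYP-D3(BJ)/def2-SVP, 5.4 eV, is smaller than the gap from the HOMO of partner A to the LUMO of partner B at B3LYP-D3(BJ)/def2-SVP, 7.9 eV. How much charge has crossed at the saddle point? Partner B has given up 0.08 e of charge at the transition state, and partner A has taken up 0.08 e of charge at the transition state. On O2 the calculation has -0.70 e on O2 at the reactant end of the path and then -0.60 e on O2 at the transition state.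

The last question is how far along the path this structure stands. The bonds at the saddle point have a bond order of 0.34 for C3-O2, a bond order of 0.24 for O1-H2 and a bond order of 0.65 for O2-H2. The bond between carbon and the central oxygen, C3-O5, has a bond order of 1.46 for C3-O5. Bond orders need a scale, and the two ends of the path supply it. C3-O2 has covered 32% of the way to its product bond order, and O1-H2 has covered 18% of the way to its product bond order. O2-H2 has covered 18% of the way to its product bond order. O1-H2 and O2-H2 are about equally far along at the transition state. The three forming and breaking bonds have made 23% of their change in bond order on average at the transition state. The structure carries a synchronicity of 0.80 at the transition state. The blind forecast that the transition state would be early holds: this is an early transition state.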